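What do the drawn structures show? The reactant `[H]/N=[C:3]1/C[NH:8][CH2:5][N:7]1O` is a five-membered ring. C3 carries an exocyclic imino group and is bonded in the ring to N7 and to a methylene group. N7 bears a hydroxyl group. C5 is a methylene carbon placed between N7 and N8, and N8 is a secondary amine nitrogen that is also bonded to the methylene group next to C3.

Which bonds have to change? The products are `O[N:7]=[CH2:5]` and `[H]/N=[C:3]1/C[NH:8]1`. N8-C3 forms, which closes a three-membered ring. N7-C3 breaks and C5-N8 breaks. C5-N7 rises to a double bond in the fragment that carries the hydroxyl group. The four reacting atoms C3, N7, C5 and N8 make up a four-membered ring at the transition state.

What would one expect from the structures alone? The forecaster reasoned that the lone pair on N7 could feed into a new double bond to C5 as C5 parts from N8. It reasoned that this push should make the cleavage of C5-N8 the easier one, so that this bond would be stretched and further along at the transition state. The forecaster thought that N7-C3 would be harder to give up, because C3 belongs to an amidine unit that it pictured as delocalised into the ring nitrogen N7. This bond was therefore expected to stay the shorter of the two. For the barrier, the forecaster argued that three bonds reorganising in a neutral closed-shell molecule should cost a good deal, and that the small ring in the product should add to the cost.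

Bond orders (Wiberg, IAO basis) and IAO charges are ours, at B3LYP-D3(BJ)/def2-SVP on the geometries of the RGD1 data set. The saddle point and the energies are that set's own: electronic energies at B3LYP-D3/TZVP in the gas phase, each side as the set optimised it, each molecule on its own. The set assigned the saddle point to this reaction with a trained classifier, and it reports no path followed from it at a DFT level.

How long are the three bonds at the saddle point? The calculation gives 1.59 Å for N8-C3 and 2.34 Å for N7-C3 and 1.64 Å for C5-N8 at the transition state. On the bond to the amidine carbon: the forecast of 1.90 Å for N7-C3 was 0.44 Å too short. On the bond to the methylene carbon: the forecast of 2.10 Å for C5-N8 was 0.46 Å too long.

How far has each bond come? In terms of bond order, N7-C3 stands at 83% of its change in bond order, and C5-N8 stands at 31% of its change in bond order. For the forming bond, N8-C3 stands at 65% of its change in bond order. On the two breaking bonds: the blind forecast that C5-N8 would be further along than N7-C3 at the transition state does not hold: at the transition state, N7-C3 is further along than C5-N8.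

What has become of the bond inside the leaving fragment? The calculation gives a C5-N7 bond order of 1.26 at the transition state.

Where does the saddle point stand between the two sides? By the calculation, the transition state is central.

How high is the barrier? The calculation gives a barrier of 88.2 kcal/mol above the reactant. On this energy: the blind forecast of 48.0 kcal/mol for the barrier was 40.2 kcal/mol too low.

How do the two sides compare? The calculation gives a reaction energy that comes to 45.1 kcal/mol. For the way back it gives a reverse barrier of 43.0 kcal/mol above the separate products.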